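`COC(=O)C[N:8]=[N+:1]=[N-:5].C/[CH:6]=[CH:7]/CO`

Notes to self on this azide and alkene step, starting with what hangs on the reacting atoms. The azide nitrogen N8 carries a methylene, and that methylene is joined to the ester group, so the ester sits one carbon away from N8. N1 is the central nitrogen and N5 the terminal one, and neither bears a substituent. On the alkene, C6 carries a methyl group and C7 a hydroxymethyl group, so each alkene carbon has one hydrogen and one carbon substituent.

The step as drawn: `COC(=O)C[N:8]=[N+:1]=[N-:5].C/[CH:6]=[CH:7]/CO>>COC(=O)C[N:8]1[N:1]=[N:5][C@H:7](CO)[C@H:6]1C`. The step drawn here, read from left to right, is a 1,3-dipolar cycloaddition of an azide to an alkene.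

Reading the two sides: N8-C6 forms and N5-C7 forms, which makes two new bonds, and a five-membered ring closes through N8, N1, N5, C7 and C6. N8-N1 drops to a single bond, and C6-C7 drops to a single bond as well. In the drawn product, the nitrogen with the ester arm and the carbon with the methyl group are ring neighbours, and so are the terminal nitrogen and the carbon with the hydroxymethyl group.

At the saddle point, the reacting atoms form a ring of five atoms. That saddle point and the minima on both sides were optimised at B3LYP-D3(BJ)/def2-SVP, and every other level here is a single point on those geometries. What is open? How high is the barrier at the level of the geometries? What barrier does each other level give for this saddle point? What reaction energy goes with each level? How large is each shift, and which way does it go?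

For everything below, the level is B3LYP-D3(BJ)/def2-SVP in the gas phase, the energies are given in electronic energy and a barrier is counted from the separated molecules, unless something else is named. The calculation starts from a barrier that comes to 10.3 kcal/mol in electronic energy above the separated molecules at B3LYP-D3(BJ)/def2-SVP in the gas phase.

Four other levels come next, and two of them share a functional name and differ in basis set. The first of this pair gives a barrier that comes to 14.6 kcal/mol in electronic energy above the separated molecules at M06-2X/6-31G(d)//B3LYP-D3(BJ)/def2-SVP in the gas phase. Its partner gives a barrier that comes to 16.9 kcal/mol in electronic energy above the separated molecules at M06-2X/6-311+G(d,p)//B3LYP-D3(BJ)/def2-SVP in the gas phase. The last two levels differ in both functional and basis set. Here the calculation yields a barrier that comes to 15.0 kcal/mol in electronic energy above the separated molecules at ωB97X-D/def2-SVP//B3LYP-D3(BJ)/def2-SVP in the gas phase. The final level has a barrier that comes to 18.3 kcal/mol in electronic energy above the separated molecules at ωB97M-V/def2-TZVP//B3LYP-D3(BJ)/def2-SVP in the gas phase.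

Now the other end of the step, the product against the two reactants. The starting entry is a reaction energy that comes to -35.4 kcal/mol in electronic energy between the separate, relaxed molecules of the two sides at B3LYP-D3(BJ)/def2-SVP in the gas phase. The first pair brings a reaction energy that comes to -41.9 kcal/mol in electronic energy between the separate, relaxed molecules of the two sides at M06-2X/6-31G(d)//B3LYP-D3(BJ)/def2-SVP in the gas phase. Its partner has a reaction energy that comes to -37.7 kcal/mol in electronic energy between the separate, relaxed molecules of the two sides at M06-2X/6-311+G(d,p)//B3LYP-D3(BJ)/def2-SVP in the gas phase. Then comes a reaction energy that comes to -41.8 kcal/mol in electronic energy between the separate, relaxed molecules of the two sides at ωB97X-D/def2-SVP//B3LYP-D3(BJ)/def2-SVP in the gas phase. The last entry is a reaction energy that comes to -36.6 kcal/mol in electronic energy between the separate, relaxed molecules of the two sides at ωB97M-V/def2-TZVP//B3LYP-D3(BJ)/def2-SVP in the gas phase.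

Back to the saddle point for the shifts, level by level in the same order. Set against B3LYP-D3(BJ)/def2-SVP, M06-2X/6-31G(d)//B3LYP-D3(BJ)/def2-SVP raises the barrier, counted from the separated molecules, by 4.3 kcal/mol; both barriers are in electronic energy in the gas phase. Next in line, set against B3LYP-D3(BJ)/def2-SVP, M06-2X/6-311+G(d,p)//B3LYP-D3(BJ)/def2-SVP raises the barrier, counted from the separated molecules, by 6.6 kcal/mol; both barriers are in electronic energy in the gas phase. For the second pair, set against B3LYP-D3(BJ)/def2-SVP, ωB97X-D/def2-SVP//B3LYP-D3(BJ)/def2-SVP raises the barrier, counted from the separated molecules, by 4.7 kcal/mol; both barriers are in electronic energy in the gas phase. The final entry: set against B3LYP-D3(BJ)/def2-SVP, ωB97M-V/def2-TZVP//B3LYP-D3(BJ)/def2-SVP raises the barrier, counted from the separated molecules, by 8.0 kcal/mol; both barriers are in electronic energy in the gas phase.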